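Start with the drawing, the one thing here that needs no trust: `C[C@H:8](c1ccc([N+](=O)[O-])cc1)/[CH:2]=[CH:4]\[CH:5]=[CH2:1]>>C/[C:8](c1ccc([N+](=O)[O-])cc1)=[CH:2]/[CH:4]=[CH:5]\[CH3:1]`. C8 carries a methyl group, a nitrophenyl ring, H8 and the chain that begins at C2. C1 is the methylene end of that chain, and its one carbon neighbour is C5. The double bonds as drawn on the left are C2-C4 and C5-C1. Across the arrow, the H8-C8 bond breaks and the H8-C1 bond forms. C8-C2 and C4-C5 rise to double bonds, while C2-C4 and C5-C1 drop to single bonds. The nitrophenyl ring stays on C8 on both sides.

As drawn, from left to right, this step is a [1,5]-sigmatropic hydrogen shift.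

What has to be known now? How high is the barrier, what is the reaction energy, and how far does each number depend on the level used to get it? The saddle point and the minima on both sides were optimised at B3LYP-D3(BJ)/def2-SVP, and every other level here is a single point on those structures. The level is B3LYP-D3(BJ)/def2-SVP in the gas phase, the energies are given in electronic energy and a barrier is counted from the reactant at its lowest located minimum, unless something else is named.

Begin with the height itself. The calculation arrives at a barrier that comes to 33.1 kcal/mol in electronic energy above the reactant at its lowest located minimum at B3LYP-D3(BJ)/def2-SVP in the gas phase, and the step closes with a reaction energy of -6.7 kcal/mol in electronic energy between the reactant and the product, each at its lowest located minimum at B3LYP-D3(BJ)/def2-SVP in the gas phase.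

Can one basis set be trusted on its own? The test is to exchange the basis set and leave the functional alone. One single point brings a barrier that comes to 33.9 kcal/mol in electronic energy above the reactant at its lowest located minimum at B3LYP-D3(BJ)/6-31G(d)//B3LYP-D3(BJ)/def2-SVP in the gas phase, alongside a reaction energy of -7.6 kcal/mol in electronic energy between the reactant and the product, each at its lowest located minimum at B3LYP-D3(BJ)/6-31G(d)//B3LYP-D3(BJ)/def2-SVP in the gas phase. In electronic energy in the gas phase, the change from B3LYP-D3(BJ)/def2-SVP to B3LYP-D3(BJ)/6-31G(d)//B3LYP-D3(BJ)/def2-SVP moves the barrier, counted from the reactant at its lowest located minimum, by 0.8 kcal/mol: the two values count as about the same.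

And with a further basis set? Here the figures are a barrier that comes to 34.8 kcal/mol in electronic energy above the reactant at its lowest located minimum at B3LYP-D3(BJ)/def2-TZVP//B3LYP-D3(BJ)/def2-SVP in the gas phase and a reaction energy of -6.3 kcal/mol in electronic energy between the reactant and the product, each at its lowest located minimum at B3LYP-D3(BJ)/def2-TZVP//B3LYP-D3(BJ)/def2-SVP in the gas phase. In electronic energy in the gas phase, the change from B3LYP-D3(BJ)/def2-SVP to B3LYP-D3(BJ)/def2-TZVP//B3LYP-D3(BJ)/def2-SVP raises the barrier, counted from the reactant at its lowest located minimum, by 1.7 kcal/mol.

That leaves the functional untested, and a careful reader asks what happens once it is exchanged as well. The next single point reaches a barrier that comes to 36.4 kcal/mol in electronic energy above the reactant at its lowest located minimum at M06-2X/6-31G(d)//B3LYP-D3(BJ)/def2-SVP in the gas phase, beside a reaction energy of -6.3 kcal/mol in electronic energy between the reactant and the product, each at its lowest located minimum at M06-2X/6-31G(d)//B3LYP-D3(BJ)/def2-SVP in the gas phase. In electronic energy in the gas phase, the change from B3LYP-D3(BJ)/def2-SVP to M06-2X/6-31G(d)//B3LYP-D3(BJ)/def2-SVP raises the barrier, counted from the reactant at its lowest located minimum, by 3.3 kcal/mol.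

What does the last level bring? It comes to a barrier that comes to 37.5 kcal/mol in electronic energy above the reactant at its lowest located minimum at M06-2X/def2-TZVP//B3LYP-D3(BJ)/def2-SVP in the gas phase, with a reaction energy of -5.3 kcal/mol in electronic energy between the reactant and the product, each at its lowest located minimum at M06-2X/def2-TZVP//B3LYP-D3(BJ)/def2-SVP in the gas phase. In electronic energy in the gas phase, the change from B3LYP-D3(BJ)/def2-SVP to M06-2X/def2-TZVP//B3LYP-D3(BJ)/def2-SVP raises the barrier, counted from the reactant at its lowest located minimum, by 4.4 kcal/mol.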